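`Cl[C:6]#[N+:9][O-:7].CCN(C)[C:3]#[N:2]>>CCN(C)[c:3]1[o:7][n:9][c:6](Cl)[n:2]1`

`[CH:6]#[N+:9][O-:7].CCN(C)[C:3]#[N:2]>>CCN(C)[c:3]1[o:7][n:9][cH:6][n:2]1`

Taken from left to right as drawn, each of the two reactions is a 1,3-dipolar cycloaddition of a nitrile oxide to a cyano group.

Both reactions have the same cyano compound on the left-hand side: C3 is triple-bonded to N2, and C3 carries an amino nitrogen bearing an ethyl and a methyl group. The second molecule on the left-hand side of each reaction is a nitrile oxide, with C6 triple-bonded to N9 and N9 bonded to O7; N9 carries the formal positive charge and O7 the formal negative charge. The right-hand side of each reaction is one neutral molecule, a five-membered ring that runs C3, O7, N9, C6, N2 and back to C3. This ring has two bonds that the left-hand side lacks: C6-N2 forms, and O7-C3 forms. The triple bonds C6-N9 and N2-C3 of the left-hand side are gone as triple bonds; both pairs of atoms stay bonded within the ring. The one group that is changed is bonded to C6: the chloro member has a chlorine atom there, the hydrogen member a hydrogen atom. On both sides of each reaction it sits directly on C6, an atom whose bonds change. Its carbon has N9 as its neighbour on the left-hand side, and N9 and N2 on the right-hand side.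

Neither kind of energy has structures of its own: structures and harmonic frequencies are those of B3LYP-D3(BJ)/def2-SVP; lower means further towards the negative; at 1.0 kcal/mol or less apart, two reaction energies are too close to call; only the kind of energy changes; level and medium stay B3LYP-D3(BJ)/def2-SVP and the gas phase; one definition serves both members: right-hand side less left-hand side, taken between the separate, relaxed molecules of the two sides; each free energy is that of ideal gases at 1 atm and 298.15 K; a product that is one molecule has less free motion than the two reactants had, and only the free energy counts that loss of entropy.

The chloro member's reaction energy in electronic energy amounts to -74.1 kcal/mol, the hydrogen member's to -64.7 kcal/mol: the chloro member is lower in reaction energy by 9.4 kcal/mol.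

For the reaction energy in free energy the calculation returns -55.2 kcal/mol for the chloro member and -47.1 kcal/mol for the hydrogen member: the chloro member is lower in reaction energy by 8.1 kcal/mol.

The difference, the hydrogen member's reaction energy less the chloro member's, is what a formal exchange would cost or give: the hydrogen member's reaction forwards together with the chloro member's backwards.

The step from electronic energy to free energy changes the reaction energy of the chloro member by +18.9 kcal/mol and that of the hydrogen member by +17.6 kcal/mol; the difference reads +9.4 kcal/mol in electronic energy and +8.1 kcal/mol in free energy and so changes by 1.3 kcal/mol.

Within the class (60 counted pairs from 45 reactions), by size, reaction energies shift by 17.7 kcal/mol in the median and differences change by 0.5 kcal/mol; eight in ten differences change by no more than 1.3 kcal/mol; ranking is possible in electronic energy for 39 pairs: in free energy the ranking comes out the same in 31, opposite in none, too close to call in 8; the pairs counted for the class include this pair.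

If a pair is a new one of this class, the difference in electronic energy is kept as the estimate in free energy, with 1.3 kcal/mol either way covering eight cases out of ten; the lower member stays the lower in 31 of 39 pairs that can be ranked; single reaction energies are shifted at least twice as much, 17.7 kcal/mol against 0.5 kcal/mol in the median; the counts compare one setting with the other and give no verdict on the harmonic treatment.

This pair's own difference changes by 1.3 kcal/mol between the two settings, within the rule's 1.3 kcal/mol; in electronic energy as in free energy, the lower reaction energy belongs to the chloro member.

How often such an estimate holds was counted on some computed cases of the class; for further cases it may hold less often.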